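`C/[N:5]=[N:3]\O.N[CH:2]=[O:9]`

Two bonds have to be made: N3-C2 forms and N5-O9 forms. Two others pay for them: C2-O9 drops to a single bond, and N3-N5 drops to a single bond. That is the whole bookkeeping for `C/[N:5]=[N:3]\O.N[CH:2]=[O:9]>>C[N:5]1[O:9][C@@H:2](N)[N:3]1O`.

The partners are small. One is `C/[N:5]=[N:3]\O`, a nitrogen-nitrogen double bond with a methyl group on N5 and a hydroxyl group on N3. The other is `N[CH:2]=[O:9]`, whose carbonyl carbon C2 carries an amino group and one hydrogen. In the product `C[N:5]1[O:9][C@@H:2](N)[N:3]1O` the four labelled atoms make up a four-membered ring: N5 is joined to O9, O9 to C2, C2 to N3, and N3 back to N5. The methyl, hydroxyl and amino groups stay where they were, now as substituents on that ring. The reacting atoms at the transition state form a ring of four atoms as well.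

What does a chemist want to know about such a ring closure? How high is the barrier? Where on the path does the transition state lie? Does the path have any stopping place between the partners and the ring? And how far has each of the two new bonds come when the top is reached?

Two conventions are needed for the walk along the path. For the bonds, by bond order is meant the Wiberg bond order in the IAO basis, by charge the IAO charge. For the energies, what follows is electronic energy at B3LYP-D3(BJ)/def2-SVP in the gas phase wherever nothing else is named, with each barrier counted from the complex of the two partners.

Start on the reactant side and look at the two gaps that have to close, carbon to nitrogen and oxygen to nitrogen. The calculation finds that 23% into the stretch of the path in which the bonds change, the electronic energy at B3LYP-D3(BJ)/def2-SVP in the gas phase stands at 55.0 kcal/mol above the complex of the two partners; N3-C2 is 2.05 Å long (bond order 0.11), N5-O9 is 2.05 Å long (0.10).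

The next thing to look for is the top. According to the calculation, the transition state comes at 62% of the stretch of the path in which the bonds change. As for its character, judged by how far the bond changes have come, the transition state is central. On the two new bonds the calculation finds that N3-C2 and N5-O9 are about equally far along at the transition state. On the question of a stopping place, the path has a single stage.

The height at the top is what decides whether this ring is worth thinking about at all. The calculation gives a barrier of 81.4 kcal/mol in electronic energy above the complex of the two partners at B3LYP-D3(BJ)/def2-SVP in the gas phase. A second energy on the same geometry gives a barrier of 79.5 kcal/mol in electronic energy above the complex of the two partners at ωB97M-V/def2-TZVP//B3LYP-D3(BJ)/def2-SVP in the gas phase.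

Now cross to the product side and look at the same two contacts again, together with the energy that the ring still carries there. The calculation finds that 77% into the stretch of the path in which the bonds change, the electronic energy at B3LYP-D3(BJ)/def2-SVP in the gas phase stands at 78.1 kcal/mol above the complex of the two partners; N3-C2 is 1.69 Å long (bond order 0.69), N5-O9 is 1.73 Å long (0.72).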